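`C[C:1](C#N)=[N+:3]=[N-:9].Cl[C:7]#[CH:8]`

Let us start with the ring of five atoms in which the bonds change: C1, N3 and N9 of the diazo compound, C7 and C8 of the alkyne. We draw the chloro member as `C[C:1](C#N)=[N+:3]=[N-:9].Cl[C:7]#[CH:8]>>C[C@@:1]1(C#N)[N:3]=[N:9][C:7](Cl)=[CH:8]1`. Two bonds form, C1-C8 and N9-C7, and a ring of five atoms closes. The diazo partner `C[C:1](C#N)=[N+:3]=[N-:9]` stays as it is in both reactions. The alkyne is `[CH:8]#[C:7]Cl` in one and `[CH:8]#[C:7]C#N` in the other. What varies is the group on C7, chloro or cyano, and C7 is an atom that gains a bond, the one to N9. C8 carries a hydrogen in both members.

What do we want to know? How high is each barrier? Which of the two new bonds responds to the change on C7, and in which direction? Where does each step end?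

We need a convention before any energy: barriers are counted from the separated molecules; unless something else is named they are given in electronic energy, in the gas phase, at ωB97M-V/def2-TZVP//B3LYP-D3(BJ)/def2-SVP. With that settled, the calculation finds that from the cyano member to the chloro member the barrier in electronic energy above the separated molecules at ωB97M-V/def2-TZVP//B3LYP-D3(BJ)/def2-SVP in the gas phase goes up by 2.9 kcal/mol, from 14.3 kcal/mol to 17.2 kcal/mol.

Now we look at each transition state. The group stands on C7. The bond to ask about at once is N9-C7. In the optimised structures, N9-C7 at the transition state of the chloro member, 2.30 Å, is shorter than that bond at the transition state of the cyano member, 2.41 Å. The other new bond is C1-C8, at the unsubstituted end of the alkyne, and there C1-C8 at the transition state of the chloro member, 2.27 Å, is longer than that bond at the transition state of the cyano member, 2.15 Å.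

How far have these bonds come in bond order? A word on the measure: bond orders are Wiberg bond orders in the IAO basis, at B3LYP-D3(BJ)/def2-SVP. On that measure, the mean share of their change in bond order that the two forming bonds have made at the transition state of the cyano member, 27%, and that at the transition state of the chloro member, 25%, are about the same. As for the place of the saddle point on the path, the transition state is early in both members.

How evenly do the bonds of the ring change? We read from the computed bond orders that the synchronicity at the transition state of the chloro member, 0.90, is larger than that at the transition state of the cyano member, 0.73.

Where does each step end? For the two pyrazole-type rings as drawn, the reaction energy in electronic energy between the separate, relaxed molecules of the two sides at ωB97M-V/def2-TZVP//B3LYP-D3(BJ)/def2-SVP in the gas phase for the cyano member, -49.9 kcal/mol, is higher than that for the chloro member, -56.7 kcal/mol.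

We also have the barriers at the geometry's own level, where the barrier in electronic energy above the separated molecules at B3LYP-D3(BJ)/def2-SVP in the gas phase for the chloro member, 14.3 kcal/mol, is higher than that for the cyano member, 11.4 kcal/mol.

And the C1-C8 distance at the transition state, how does it go with the barrier?

In this pair the lower barrier in electronic energy above the separated molecules at ωB97M-V/def2-TZVP//B3LYP-D3(BJ)/def2-SVP in the gas phase goes with the shorter C1-C8 distance at the transition state.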